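What has to change between the two sides of `CC(C)[C:6](=[O:2])[SiH3:5]>>CC(C)[C:6][O:2][SiH3:5]`?

Start with the bonds: Si5-O2 forms and Si5-C6 breaks. As drawn, from left to right, this step is a 1,2-shift of silicon from carbon to oxygen in an acylsilane.

In the reactant, C6 is a carbonyl carbon with three partners: O2 through a double bond, Si5, and the central carbon of an isopropyl group. Si5 carries three hydrogens and has C6 as its one neighbour other than hydrogen, while O2 is bonded to C6 alone. In the product, O2 stands between C6 and Si5, with a single bond to Si5, and C6-O2 drops to a single bond. C6 ends up with two bonds, to O2 and to the isopropyl group, as a carbene carbon.

All barriers rest on electronic energies from B3LYP-D3(BJ)/def2-SVP; the structures are the gas-phase ones throughout, and a solvent model is laid on them in single-point calculations; barriers are heights above the reactant at its lowest located minimum. This step's barrier is 37.4 kcal/mol in the gas phase and 37.9 kcal/mol in a conductor-like polarizable continuum model of toluene: the change of medium shifts the barrier by +0.5 kcal/mol. With 105 steps of this class counted, eight of ten shifts lie from +0.1 kcal/mol to +0.9 kcal/mol, around a median of +0.5 kcal/mol; this step belongs to those counted and lies within that span. With a further step of the class in view, the barrier in the gas phase plus 0.5 kcal/mol serves as the estimate of the one in the conductor-like model of toluene, in most cases within 0.4 kcal/mol (so far does the span reach from its median); what the margin covers is the shift's spread among the counted steps, not a model's error; with 0.4 kcal/mol of margin on 0.5 kcal/mol, eight cases of ten share the sign of the shift, while its size runs from +0.1 kcal/mol to +0.9 kcal/mol: which way is settled, how far is not. Put to this step, the rule gives 37.4 kcal/mol plus 0.5 kcal/mol, or 37.9 kcal/mol: to the tenth the barrier computed in the conductor-like model of toluene; with nothing added the gap would be 0.5 kcal/mol.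

How often such an estimate holds was counted on some computed cases of the class; for further cases it may hold less often.

With the geometries unchanged, a better level, ωB97M-V/def2-TZVP, gives this step a gas-phase barrier of 30.2 kcal/mol.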